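Look first at what sits on the reacting atoms. In `Cl[C:6]#[N+:3][O-:9]` the carbon C6 carries a chlorine and is joined to N3, which bears the formal positive charge next to the negatively charged O9. In `CC(=O)/[CH:4]=[CH:1]/C(C)C` the alkene carbon C4 stands next to the acetyl group, and C1 carries the isopropyl group. What has to happen? C6-C1 forms and O9-C4 forms, and the reacting atoms make a ring of five in a transition state with the acetyl carbonyl group s-cis to the reacting double bond. C1-C4 drops to a single bond, and C6-N3 drops from a triple to a double bond. The product is `CC(=O)[C@H]1ON=C(Cl)[C@@H]1C(C)C`.

How high would you put the climb from the drawings alone? The forecaster reasoned that the chlorine pulls electrons from the dipole carbon and that the acetyl group pulls them from the alkene. With both partners depleted in this way, it expected a barrier in the ordinary range for additions of this kind. The forecaster thought the branched isopropyl group at C1 would get in the way of the incoming C6 and should add something to the climb. For the reaction energy the forecaster argued that two pi bonds are traded for two new sigma bonds, so that much energy should be released. It expected the lost conjugation of the enone to take some of that back.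

Now you need an energy, and with it a convention: what follows is electronic energy at ωB97M-V/def2-TZVP on geometries from B3LYP-D3(BJ)/def2-SVP in the gas phase wherever nothing else is named, with each barrier counted from the separated molecules. For this saddle point the calculation finds a 6.0 kcal/mol barrier in electronic energy above the separated molecules at ωB97M-V/def2-TZVP//B3LYP-D3(BJ)/def2-SVP in the gas phase. On the climb, then: the blind forecast of 13.5 kcal/mol for the barrier in electronic energy above the separated molecules at ωB97M-V/def2-TZVP//B3LYP-D3(BJ)/def2-SVP in the gas phase was 7.5 kcal/mol too high. The blind forecast of -45.0 kcal/mol for the reaction energy in electronic energy between the separate, relaxed molecules of the two sides at ωB97M-V/def2-TZVP//B3LYP-D3(BJ)/def2-SVP in the gas phase was 15.6 kcal/mol too high.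

From where else can you count? The two partners form a complex on the way in, and from that zero you get an 11.8 kcal/mol barrier in electronic energy above the complex of the two partners at ωB97M-V/def2-TZVP//B3LYP-D3(BJ)/def2-SVP in the gas phase. At the geometry's own level, counted from the complex of the two partners the barrier in electronic energy at B3LYP-D3(BJ)/def2-SVP in the gas phase is 7.5 kcal/mol higher than counted from the separated molecules. One caution: in a basis of this size each partner borrows the other's basis functions once the two are close, which lowers the complex and the transition state by a few kcal/mol against the separated molecules (basis-set superposition).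

What do other levels say on the same geometries? Set side by side, on the geometries optimised at B3LYP-D3(BJ)/def2-SVP, the saddle point's and those of the minima on both sides, the barrier in electronic energy above the separated molecules in the gas phase comes to 0.6 kcal/mol at B3LYP-D3(BJ)/def2-SVP, 3.6 kcal/mol at B3LYP-D3(BJ)/def2-TZVP, 5.0 kcal/mol at M06-2X/6-31G(d), 5.6 kcal/mol at ωB97X-D/6-311+G(d,p) and 6.0 kcal/mol at ωB97M-V/def2-TZVP. Taken one at a time, set against B3LYP-D3(BJ)/def2-SVP, B3LYP-D3(BJ)/def2-TZVP//B3LYP-D3(BJ)/def2-SVP raises the barrier, counted from the separated molecules, by 3.0 kcal/mol, both in electronic energy in the gas phase. Next, set against B3LYP-D3(BJ)/def2-SVP, M06-2X/6-31G(d)//B3LYP-D3(BJ)/def2-SVP raises the barrier, counted from the separated molecules, by 4.4 kcal/mol, both in electronic energy in the gas phase. Likewise, set against B3LYP-D3(BJ)/def2-SVP, ωB97X-D/6-311+G(d,p)//B3LYP-D3(BJ)/def2-SVP raises the barrier, counted from the separated molecules, by 5.0 kcal/mol, both in electronic energy in the gas phase.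

And a surrounding medium? For toluene, going from the gas phase to a conductor-like polarizable continuum model of toluene at B3LYP-D3(BJ)/def2-SVP, in electronic energy, raises the barrier, counted from the separated molecules, by 1.1 kcal/mol, while going from the gas phase to the SMD (solvation model based on density) continuum model of toluene at B3LYP-D3(BJ)/def2-SVP, in electronic energy, raises the barrier, counted from the separated molecules, by 1.4 kcal/mol. For acetonitrile, going from the gas phase to a conductor-like polarizable continuum model of acetonitrile at B3LYP-D3(BJ)/def2-SVP, in electronic energy, raises the barrier, counted from the separated molecules, by 2.1 kcal/mol, and going from the gas phase to the SMD (solvation model based on density) continuum model of acetonitrile at B3LYP-D3(BJ)/def2-SVP, in electronic energy, raises the barrier, counted from the separated molecules, by 1.5 kcal/mol.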